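In `CO[C:3](C)=[C:9]=O.C1CC1[CH:2]=[O:4]>>CO[C@@:3]1(C)[C:9](=O)[O:4][C@@H:2]1C1CC1`, C3-C2 forms and C9-O4 forms, while C3-C9 drops to a single bond and C2-O4 drops to a single bond. No pair of atoms joined at the start comes apart, so nothing breaks outright and no fragment leaves. On the left stands a ketene: C3 carries a methoxy group and a methyl group and is doubly bonded to C9, and C9 is doubly bonded in turn to an unlabelled oxygen. Beside it stands an aldehyde, whose carbon C2 carries one hydrogen and a cyclopropyl ring and is doubly bonded to O4. Which ends of the two double bonds meet? The drawn product shows it: C3 is joined to C2, and C9 is joined to O4, so each reactant gives two neighbouring atoms to a new ring. That ring runs C3, C9, O4, C2 and back to C3, and it has four members, three carbons and one oxygen. C9 keeps its double bond to the unlabelled oxygen and also bears O4 in the product, so it is the carbonyl carbon of a cyclic ester, a beta-lactone. Counting neighbours atom by atom gives the same account. C3 has three neighbours in the ketene and four in the product: the methoxy oxygen, the methyl carbon, C9 and C2. C2 has three in the aldehyde and four in the product: hydrogen, the cyclopropyl carbon, O4 and C3. C9 has two neighbours in the ketene and three in the product, and O4 has one in the aldehyde and two in the product. C3 and C2 are stereocentres in the product, and the drawing fixes the configuration at each. The methoxy group, the methyl group and the cyclopropyl ring remain on the atoms that carried them. How high, then, is the barrier of this step? Energies are electronic, at B3LYP-D3(BJ)/def2-SVP; the barrier is counted from the complex of the two partners; each number in a solvent rests on single points at the gas-phase geometries and is set against the gas phase; 0.5 kcal/mol or less counts as about the same. For this step the calculation finds a barrier of 24.8 kcal/mol in the gas phase. In the conductor-like model acetonitrile lowers the barrier by 1.5 kcal/mol and toluene lowers it by 0.8 kcal/mol. In SMD acetonitrile lowers the barrier by 1.6 kcal/mol and toluene lowers it by 0.7 kcal/mol. Which of the two continuum models is used, the conductor-like one or SMD, moves the barrier by no more than 0.5 kcal/mol for either solvent. By charge is meant the IAO charge. The labelled atoms are C3 and C9 of the ketene and C2 and O4 of the aldehyde, and at them C3-C2 and C9-O4 form while C3-C9 and C2-O4 drop to single bonds. Signs aside, the labelled atoms bear about as much charge at the transition state as at the reactant end of the path. Take 100 steps computed alike whose labelled atoms bear about as much charge, signs aside, at the transition state: acetonitrile in the conductor-like model lowers the barrier in 51 of them, leaves it about the same in 33 and raises it in 16; this step is among the 51 with the lower barrier; in SMD acetonitrile lowers this step's barrier.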